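One group separates the two reactions: the alkene `[CH2:9]=[CH:1]C(=O)OC` carries a methoxycarbonyl group on C1, and the alkene `[CH2:9]=[CH:1]OC` carries a methoxy group on that carbon. The other partner, `[S-:2][N+:7]#[C:4]c1ccccc1`, is common to both, and its drawing puts a formal positive charge on N7 and a formal negative charge on S2. Its two ends, C4 and S2, add across the alkene. C4-C9 forms, S2-C1 forms, C9-C1 drops to a single bond, and C4-N7, drawn as a triple bond, ends as a double bond. The product `COC(=O)[C@@H]1CC(c2ccccc2)=NS1` and its methoxy counterpart `CO[C@H]1CC(c2ccccc2)=NS1` each hold a five-membered ring.

The varied group therefore stands directly on an atom that gains a bond, and next to C9, the atom that gains the other new bond. What does the exchange of groups do to the barrier? How far apart are the reacting atoms in each saddle point, and where does the charge sit there?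

Throughout, unless something else is named, an energy here is an electronic energy at ωB97M-V/def2-TZVP on geometries from B3LYP-D3(BJ)/def2-SVP in the gas phase, and a barrier is counted from the separated molecules. In the calculation, from the methoxy member to the methoxycarbonyl member the barrier in electronic energy above the separated molecules at ωB97M-V/def2-TZVP//B3LYP-D3(BJ)/def2-SVP in the gas phase goes down by 3.8 kcal/mol, from 9.4 kcal/mol to 5.6 kcal/mol. A second pair of barriers stands beside these: the barrier in electronic energy above the separated molecules at B3LYP-D3(BJ)/def2-SVP in the gas phase for the methoxycarbonyl member, 0.8 kcal/mol, is lower than that for the methoxy member, 4.0 kcal/mol.

Now the saddle points themselves. Here the charges are IAO charges and the bond orders are of Wiberg's kind, in the IAO basis, at B3LYP-D3(BJ)/def2-SVP. As for their position on the path, the transition state is early in both members.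

The group stands on C1, and the question turns to the new bond at that carbon. How long is S2-C1 in each structure? S2-C1 at the transition state of the methoxy member, 3.00 Å, is longer than that bond at the transition state of the methoxycarbonyl member, 2.79 Å. The other new bond joins C9 to C4, at the opposite carbon of the alkene. For this bond and its carbon from the partner, the two members are about the same in the C4-C9 distance and the charge on C4, all at the transition state.

The step ends in the ring, and the reaction energy in electronic energy between the separate, relaxed molecules of the two sides at ωB97M-V/def2-TZVP//B3LYP-D3(BJ)/def2-SVP in the gas phase for the methoxycarbonyl member, -51.4 kcal/mol, is lower than that for the methoxy member, -50.2 kcal/mol.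

The charges on the remaining reacting atoms come next. At the carbon that bears the group, the charge on C1 at the transition state of the methoxycarbonyl member, -0.18 e, is more negative than that at the transition state of the methoxy member, 0.09 e. On the sulfur atom bonding to that carbon, the charge on S2 at the transition state of the methoxycarbonyl member, 0.07 e, is more positive than that at the transition state of the methoxy member, -0.07 e. There remains the methylene end of the alkene, C9. The charge on C9 at the transition state of the methoxy member, -0.37 e, is more negative than that at the transition state of the methoxycarbonyl member, -0.28 e.

Does the charge on C9 go along with the barrier in this pair?

In this pair the lower barrier in electronic energy above the separated molecules at ωB97M-V/def2-TZVP//B3LYP-D3(BJ)/def2-SVP in the gas phase goes with the less negative charge on C9 at the transition state.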